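`C[CH2:8][NH:3][CH:5](N)[CH3:9]`

The bonds to settle are C9-H8, C5-C9 and C8-H8, in the reaction `C[CH2:8][NH:3][CH:5](N)[CH3:9]>>C/[CH:8]=[NH+:3]/[CH-:5]N.[CH4:9]`. Its class: steps of two public data sets, computed anew, in which bonds between the same elements form, break and change their order in the same pattern.

What is the starting molecule? `C[CH2:8][NH:3][CH:5]([CH3:9])N` is one neutral molecule built around the amine nitrogen N3, which carries a hydrogen and two carbon substituents. On one side stands an ethyl group, whose methylene carbon is C8. This carbon is bonded to N3, to the methyl end of the ethyl group and to two hydrogens, one of them H8. On the other side stands C5, which has four different partners: N3, a hydrogen, an amino group and the methyl carbon C9. C5 thus holds two nitrogens.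

Which bonds are lost, and which is made? Two bonds break, C5-C9 and C8-H8. One bond forms, C9-H8. The methyl carbon C9 leaves C5, H8 leaves C8, and the new bond joins these two atoms in methane, `C`.

What is new in the other product, `C/[CH:8]=[NH+:3]/[CH-:5]N`? C8-N3 rises to a double bond, and C8 now bears the methyl group and one hydrogen. N3 keeps its hydrogen and bears a formal positive charge. C5 keeps its hydrogen and its amino group and bears a formal negative charge. C5-N3 is drawn as a single bond on both sides of the arrow. Both formal charges stand in this one molecule, which is neutral overall.

What do the reacting atoms make at the saddle point? There, C5, C9, H8, C8 and N3 form a ring of five atoms.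

The geometries come from B3LYP-D3(BJ)/def2-SVP; the barriers, electronic energies in the gas phase, count from the minimum at the reactant end of the path. +0.4 kcal/mol: by so much this step's barrier moves from M06-2X/def2-TZVP, 78.2 kcal/mol, to ωB97M-V/def2-TZVP, 78.6 kcal/mol. The class's own record, 79 steps computed alike: a median move of +0.4 kcal/mol, eight of ten from -0.1 kcal/mol to +0.8 kcal/mol: this step lies inside that span. A small median move, +0.4 kcal/mol: what counts on a next step of this class computed alike is the allowance, 0.5 kcal/mol around the barrier at M06-2X/def2-TZVP with the median added: it held in eight of ten or more of these steps. For this step the sum is 78.6 kcal/mol and the barrier at ωB97M-V/def2-TZVP 78.6 kcal/mol: 0.0 kcal/mol apart, within the allowance; without the median added the miss is 0.4 kcal/mol; this step is itself among the 79 steps counted.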